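At the saddle point of this step, which of the bonds that must change have moved, and how far? The reaction as drawn is `CN(C)[c:7]1nc[cH:2][n:9][n:8]1.c1cncc([C:5]#[CH:3])c1>>CN(C)[c:7]1nc[cH:2][c:5](-c2cccnc2)[cH:3]1.[N:9]#[N:8]`. As drawn, from left to right, this step is a Diels-Alder reaction of a triazine or pyridazine with an alkyne in which dinitrogen leaves in the same kinetic step. From the saddle point the path followed at this level leads down to the aromatic ring and dinitrogen and passes the bicyclic adduct's geometry without stopping at a minimum. Partner A is `CN(C)[c:7]1nc[cH:2][n:9][n:8]1`, which bears C2, C7, N8 and N9, and partner B is `[CH:3]#[C:5]c1cccnc1`, which bears C3 and C5.

The ring of partner A has six atoms, three of them nitrogen. C7 carries the dimethylamino group and C2 carries hydrogen, while N8 and N9 stand adjacent between them. In partner B, C3 is the alkyne carbon with the hydrogen, and C5 carries the pyridine ring. Two bonds form, C7-C3 and C2-C5, and two break, C7-N8 and N9-C2. N8 and N9 leave as dinitrogen. The dimethylamino group stays on C7, and the pyridine ring stays on C5. Do the two new bonds grow at one pace, given the different groups on their atoms? Do the ring bonds already stretch while the new bonds are forming, or does their loss wait?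

The optimised saddle-point structure has lengths of 2.14 Å for C7-C3 and 2.07 Å for C2-C5 and 1.41 Å for C7-N8 and 1.39 Å for N9-C2 at the transition state. The two ring bonds start from a C7-N8 distance of 1.36 Å at the reactant end of the path and an N9-C2 distance of 1.33 Å. The new bonds end at a C7-C3 distance of 1.42 Å at the product end of the path and a C2-C5 distance of 1.41 Å. To put the progress of each bond on one scale, by bond order is meant the Wiberg bond order in the IAO basis, by charge the IAO charge. Among the new bonds, C7-C3 stands at 28% of its change in bond order at the transition state, and C2-C5 stands at 30% of its change in bond order. At the transition state, C2-C5 and C7-C3 are about equally far along. Among the breaking bonds, C7-N8 stands at 13% of its change in bond order at the transition state, and N9-C2 stands at 17% of its change in bond order. In what sequence do the changes run? Along the path C7-C3 changes before C7-N8, and along the path N9-C2 lags behind C2-C5. Along the path N9-C2 and C7-N8 change together. Where does the saddle point lie between the two ends? On average the four forming and breaking bonds stand at 22% of their change in bond order at the transition state, and the saddle point is early. Does any intermediate separate the making of the new bonds from the departure of dinitrogen? The path runs in two stages through a single transition state, with no minimum between them.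

Energies come next. The setting, unless another is named: electronic energy, B3LYP-D3(BJ)/def2-SVP, the gas phase, with a barrier measured from the separated molecules. Which pairing of frontier orbitals between the two partners has the narrower gap? The gap from the HOMO of partner A to the LUMO of partner B, 4.6 eV, is smaller than the gap from the HOMO of partner B to the LUMO of partner A, 5.2 eV. How high is the climb to the saddle point? The calculation gives a barrier of 25.5 kcal/mol at B3LYP-D3(BJ)/def2-SVP in the gas phase, in electronic energy, above the separated molecules. Where does the step end? In the calculation, it closes with a reaction energy of -92.2 kcal/mol at B3LYP-D3(BJ)/def2-SVP in the gas phase, in electronic energy, between the separate, relaxed molecules of the two sides.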